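Take the step as drawn: `C[N+:10](=[CH2:9])[CH-:7][C:1]1=[C:5]([CH3:3])CCCC1>>C[N:10]([CH3:9])/[CH:7]=[C:1]1/CCCC[C:5]1=[CH2:3]`. Start with what sits on and next to the reacting atoms. N10 carries a formal positive charge and a methyl group. It is double-bonded to C9, a methylene end, and single-bonded to C7, the carbon with the formal negative charge. C7 is attached to C1, and C1 is double-bonded to C5. The ring that holds these two carbons has six members, all of them carbon. C5 carries C3, a methyl group, and H3 is one of its hydrogens.

Now compare the two sides. H3-C3 breaks and H3-C9 forms, and C9 ends up as a second methyl group on nitrogen. C3-C5 rises to a double bond, and so does C1-C7. C5-C1 drops to a single bond, and so does N10-C9. The step drawn here, read from left to right, is a [1,6] shift of hydrogen from a methyl group, cis to the dipole on the far carbon of the vinyl group, to the methylene end of a vinyl azomethine ylide, giving an N-methyl-1-aminodiene.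

What do you want to know about this step? How high is its barrier? Does that number depend on the kind of energy you quote? And does it depend on where you begin the count? Here the level is ωB97M-V/def2-TZVP//B3LYP-D3(BJ)/def2-SVP in the gas phase, energies are told in electronic energy and a barrier is measured from the reactant at its lowest located minimum, save where something else is named. For this step the calculation gives an 11.4 kcal/mol barrier in electronic energy above the reactant at its lowest located minimum at ωB97M-V/def2-TZVP//B3LYP-D3(BJ)/def2-SVP in the gas phase.

Now go through the kinds of energy, one at a time. What happens when you add zero-point energy? You arrive at a 9.8 kcal/mol barrier in electronic energy with zero-point energy above the reactant at its lowest located minimum at ωB97M-V/def2-TZVP//B3LYP-D3(BJ)/def2-SVP in the gas phase. Enthalpy is the next kind, and there the step has a 9.1 kcal/mol barrier in enthalpy above the reactant at its lowest located minimum at ωB97M-V/def2-TZVP//B3LYP-D3(BJ)/def2-SVP in the gas phase. With free energy you reach a 10.6 kcal/mol barrier in free energy (harmonic, 1 atm) above the reactant at its lowest located minimum at ωB97M-V/def2-TZVP//B3LYP-D3(BJ)/def2-SVP in the gas phase. Going from electronic energy to free energy (harmonic, 1 atm) at B3LYP-D3(BJ)/def2-SVP in the gas phase moves the barrier, counted from the reactant at its lowest located minimum, by 0.8 kcal/mol: the two values count as about the same.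

What about the soft vibrations? The treatment of low modes after Grimme places each vibration's entropy between that of a harmonic oscillator and that of a free rotor, the softer the vibration the closer to the rotor, and it keeps zero-point energy and enthalpy harmonic. With this treatment the step has a 10.5 kcal/mol barrier in free energy (low modes after Grimme, 1 atm) above the reactant at its lowest located minimum at ωB97M-V/def2-TZVP//B3LYP-D3(BJ)/def2-SVP in the gas phase.

The standard state is the last thing to vary. Take the harmonic treatment again, and you find a 10.6 kcal/mol barrier in free energy (harmonic, 1 M) above the reactant at its lowest located minimum at ωB97M-V/def2-TZVP//B3LYP-D3(BJ)/def2-SVP in the gas phase. With the low modes after Grimme, the calculation arrives at a 10.5 kcal/mol barrier in free energy (low modes after Grimme, 1 M) above the reactant at its lowest located minimum at ωB97M-V/def2-TZVP//B3LYP-D3(BJ)/def2-SVP in the gas phase.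

Where does the count begin? Every value up to now starts from the reactant at its lowest located minimum. The path also has a starting point of its own, and from there you get a 6.3 kcal/mol barrier in electronic energy above the minimum at the reactant end of the path at ωB97M-V/def2-TZVP//B3LYP-D3(BJ)/def2-SVP in the gas phase.

Where does the step lead? The step has a -21.7 kcal/mol reaction energy in electronic energy between the minima at the two ends of the path at B3LYP-D3(BJ)/def2-SVP in the gas phase. The calculation also finds a -25.3 kcal/mol reaction energy in electronic energy between the minima at the two ends of the path at ωB97M-V/def2-TZVP//B3LYP-D3(BJ)/def2-SVP in the gas phase.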